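`C/[C:8](=[N:2]\C1CC1)[N-:9][N+:7]#[C:1]c1cccc([N+](=O)[O-])c1`

How much of the barrier in this family of molecules belongs to the group on C1?

Before any energy, a careful reader wants one drawing, and the 3-nitrophenyl member serves: `C/[C:8](=[N:2]\C1CC1)[N-:9][N+:7]#[C:1]c1cccc([N+](=O)[O-])c1>>C[c:8]1[n:2](C2CC2)[c:1](-c2cccc([N+](=O)[O-])c2)[n:7][n:9]1`. Read the reactant along its chain. C1 is joined to N7, N7 to N9, N9 to C8, and C8 to N2. C1-N7 is drawn as a triple bond, with a formal plus charge on N7. N9 carries a formal minus charge, and C8-N2 is drawn as a double bond. C8 also bears a methyl group, and N2 a cyclopropyl group. C1 and N2 are the two ends of the chain, and C1-N2 forms; as drawn, nothing breaks. The drawn product, `Cc1nnc(-c2cccc([N+](=O)[O-])c2)n1C1CC1`, has a five-membered ring of two carbons and three nitrogens.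

What is shared and what is not? All twelve members have this chain, this methyl group and this cyclopropyl group. They differ only in the group on C1, which stands directly on one atom of the new bond. Eleven members carry a phenyl ring there. The twelfth, the tert-butyl member, `C/C(=N\C1CC1)[N-][N+]#CC(C)(C)C`, carries a carbon with three methyl groups.

The phenyl members sort by place. 2-chlorophenyl and 2-fluorophenyl have their halogen beside the ring carbon bonded to C1. 3-nitrophenyl, 3-chlorophenyl and 3-fluorophenyl have their group one carbon along, and 3,5-difluorophenyl has fluorine at both such carbons. 4-fluorophenyl, 4-chlorophenyl, 4-bromophenyl and 4-nitrophenyl have theirs across the ring from that carbon. Pentafluorophenyl has fluorine on all five remaining ring carbons.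

Drawings end there. What has to be known next is how high the climb to the new bond is in each member, and a convention must be fixed before any figure can be trusted: unless the sentence names something else, read every energy as electronic energy at ωB97M-V/def2-TZVP on geometries from B3LYP-D3(BJ)/def2-SVP in the gas phase and every barrier as measured from the reactant at its lowest located minimum.

Pairs serve well here, each member appearing once. Start with a nitro group and a fluorine at different places: the barrier in electronic energy above the reactant at its lowest located minimum at ωB97M-V/def2-TZVP//B3LYP-D3(BJ)/def2-SVP in the gas phase for the 3-nitrophenyl member, 3.9 kcal/mol, and that for the 4-fluorophenyl member, 4.2 kcal/mol, are about the same. Now a single nitro group beside a ring carrying five fluorines: the barrier in electronic energy above the reactant at its lowest located minimum at ωB97M-V/def2-TZVP//B3LYP-D3(BJ)/def2-SVP in the gas phase for the 4-nitrophenyl member, 4.1 kcal/mol, and that for the pentafluorophenyl member, 3.3 kcal/mol, are about the same. Where does the tert-butyl member stand? The barrier in electronic energy above the reactant at its lowest located minimum at ωB97M-V/def2-TZVP//B3LYP-D3(BJ)/def2-SVP in the gas phase for the tert-butyl member, 2.8 kcal/mol, is lower than that for the 3,5-difluorophenyl member, 4.2 kcal/mol. Chlorine and bromine at different places come next: the barrier in electronic energy above the reactant at its lowest located minimum at ωB97M-V/def2-TZVP//B3LYP-D3(BJ)/def2-SVP in the gas phase for the 3-chlorophenyl member, 4.0 kcal/mol, and that for the 4-bromophenyl member, 4.3 kcal/mol, are about the same. Then chlorine and fluorine, again at different places: the barrier in electronic energy above the reactant at its lowest located minimum at ωB97M-V/def2-TZVP//B3LYP-D3(BJ)/def2-SVP in the gas phase for the 4-chlorophenyl member, 4.2 kcal/mol, and that for the 3-fluorophenyl member, 4.2 kcal/mol, are about the same. And the two members with a halogen beside the ring carbon bonded to C1? The barrier in electronic energy above the reactant at its lowest located minimum at ωB97M-V/def2-TZVP//B3LYP-D3(BJ)/def2-SVP in the gas phase for the 2-chlorophenyl member, 4.8 kcal/mol, and that for the 2-fluorophenyl member, 4.4 kcal/mol, are about the same.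

A barrier alone invites the question of what else shifts from member to member, and each quantity deserves its own hearing. Take the reaction energy, for four members of different kinds. The calculation finds a reaction energy of -58.7 kcal/mol in electronic energy between the reactant and the product, each at its lowest located minimum at ωB97M-V/def2-TZVP//B3LYP-D3(BJ)/def2-SVP in the gas phase for the tert-butyl member. Beside that stands a reaction energy of -66.1 kcal/mol in electronic energy between the reactant and the product, each at its lowest located minimum at ωB97M-V/def2-TZVP//B3LYP-D3(BJ)/def2-SVP in the gas phase for the pentafluorophenyl member. Then comes a reaction energy of -64.8 kcal/mol in electronic energy between the reactant and the product, each at its lowest located minimum at ωB97M-V/def2-TZVP//B3LYP-D3(BJ)/def2-SVP in the gas phase for the 3-nitrophenyl member. The fourth is a reaction energy of -62.9 kcal/mol in electronic energy between the reactant and the product, each at its lowest located minimum at ωB97M-V/def2-TZVP//B3LYP-D3(BJ)/def2-SVP in the gas phase for the 2-chlorophenyl member.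

Next, the saddle point itself, and for that the terms need fixing: the charges are IAO charges and the bond orders are of Wiberg's kind, in the IAO basis, at B3LYP-D3(BJ)/def2-SVP. Where on the path does it stand? The transition state is early in all twelve members. What distance separates the two ends of the chain there? The optimised structures have C1-N2 at 2.47 Å at the transition state of the tert-butyl member and C1-N2 at 2.49 Å at the transition state of the pentafluorophenyl member. With a halogen beside the ring carbon bonded to C1, they have C1-N2 at 2.41 Å at the transition state of the 2-chlorophenyl member and C1-N2 at 2.42 Å at the transition state of the 2-fluorophenyl member.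

And how is charge placed on those two atoms? One structure carries 0.11 e on C1 at the transition state of the tert-butyl member, along with -0.35 e on N2. Another carries 0.07 e on C1 at the transition state of the pentafluorophenyl member, along with -0.31 e on N2. A third carries 0.14 e on C1 at the transition state of the 4-bromophenyl member, along with -0.33 e on N2.

One check on the climb remains before the opening question is settled: the calculation offers a range of 1.6 kcal/mol between the lowest and the highest value of the barrier in electronic energy above the reactant at its lowest located minimum at B3LYP-D3(BJ)/def2-SVP in the gas phase in the series. Across the twelve barriers set out above, the group on C1 goes with a range of 2.0 kcal/mol between the lowest and the highest value of the barrier in electronic energy above the reactant at its lowest located minimum at ωB97M-V/def2-TZVP//B3LYP-D3(BJ)/def2-SVP in the gas phase in the series.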